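Before any number, what do the drawn structures say? The reactant `C1CC([C@@H:7]([CH2:4][CH:2]=[CH2:5])[CH:8]=[CH2:3])C1` has a stereocentre, C7, that carries three carbon groups: a cyclobutyl ring, a vinyl group made of C8 and C3, and an allyl group made of C4, C2 and C5. The two terminal methylene carbons, C3 and C5, are joined to nothing but their own double bonds. In the product `C1CC(/[CH:7]=[CH:8]\[CH2:3][CH2:5][CH:2]=[CH2:4])C1` these two ends are linked, and C4 has become a terminal methylene carbon. The whole change is `C1CC([C@@H:7]([CH2:4][CH:2]=[CH2:5])[CH:8]=[CH2:3])C1>>C1CC(/[CH:7]=[CH:8]\[CH2:3][CH2:5][CH:2]=[CH2:4])C1`.

Which bonds must change for that? C5-C3 forms and C4-C7 breaks. C2-C4 rises to a double bond and C7-C8 rises to a double bond. C5-C2 drops to a single bond and C8-C3 drops to a single bond. The cyclobutyl ring stays on C7 on both sides, a spectator next to the breaking bond, and ends up on the new double bond of the product.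

What shape does the saddle point take? In the optimised structure the reacting atoms form a ring of six atoms, in the boat shape. That geometry, like the minima on both sides, was found at B3LYP-D3(BJ)/def2-SVP in the gas phase.

How high is the climb, and what does the step give back? A number needs its convention stated: unless something else is named, an energy here is an electronic energy at B3LYP-D3(BJ)/def2-SVP in the gas phase, and a barrier is counted from the reactant at its lowest located minimum. For the balance of the two sides the computed result is a -1.4 kcal/mol reaction energy in electronic energy between the separate, relaxed molecules of the two sides at B3LYP-D3(BJ)/def2-SVP in the gas phase.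

How does the answer depend on the level asked? Here, with the saddle point and the minima on both sides kept as optimised at B3LYP-D3(BJ)/def2-SVP, the barrier in electronic energy above the reactant at its lowest located minimum in the gas phase comes to 39.8 kcal/mol at B3LYP-D3(BJ)/def2-SVP, 41.3 kcal/mol at B3LYP/6-31G(d) and 47.4 kcal/mol at ωB97X-D/def2-TZVP.

Take the levels one by one, by name. As for the shift, set against B3LYP-D3(BJ)/def2-SVP, B3LYP/6-31G(d)//B3LYP-D3(BJ)/def2-SVP raises the barrier, counted from the reactant at its lowest located minimum, by 1.6 kcal/mol, both in electronic energy in the gas phase. The balance of the two sides is then a -3.3 kcal/mol reaction energy in electronic energy between the separate, relaxed molecules of the two sides at B3LYP/6-31G(d)//B3LYP-D3(BJ)/def2-SVP in the gas phase.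

What of the remaining level? The single points yield a -1.0 kcal/mol reaction energy in electronic energy between the separate, relaxed molecules of the two sides at ωB97X-D/def2-TZVP//B3LYP-D3(BJ)/def2-SVP in the gas phase. For the barrier, set against B3LYP-D3(BJ)/def2-SVP, ωB97X-D/def2-TZVP//B3LYP-D3(BJ)/def2-SVP raises the barrier, counted from the reactant at its lowest located minimum, by 7.6 kcal/mol, both in electronic energy in the gas phase.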